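I start with the drawing. Here is the reaction: `C(S[C@H](C(=O)NCc1[nH]c2c(cccc2)n1)C)c1[nH:6][c:1](c2c(scc2-c2ccccc2)n1)=[O:5].C[OH:9]>>[c:1]1([OH:5])c2c(nc([n:6]1)CS[C@H](C(NCc1[nH]c3ccccc3n1)=O)C)scc2-c1ccccc1.C[OH:9]`. C1 carries the carbonyl oxygen O5. N6 sits next to C1 in the same ring and carries H6. The other ring neighbour of N6 is the carbon that bears the sulfur side chain. The fused thiophene ring joins at the carbon next to C1, and its phenyl group stands one atom further on. Methanol brings O9, which holds H9 and a methyl group.

The step is a proton shift from a nitrogen to the oxygen of the carbonyl group beside it, with methanol carrying the proton.

What has to change? O5-H9 forms. H6-O9 forms. N6-H6 breaks. H9-O9 breaks. C1-O5 drops to a single bond. So O9 gives up H9 and takes H6 in the same step. I have three questions. How stretched are the two old bonds at the transition state? Which new bond is tighter there? What does the step cost?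

I take the old bonds first, as drawn on the left, for a baseline: N6-H6 at 1.03 Å in the path's first minimum and H9-O9 at 0.97 Å in the path's first minimum. Now I turn to the saddle point. The two breaking bonds show N6-H6 at 1.32 Å at the saddle point and H9-O9 at 1.17 Å at the transition state. I move to the new pair. H6-O9 at the saddle point, 1.18 Å, is shorter than O5-H9, 1.27 Å. For comparison, I note O5-H9 at 1.00 Å at the end of the path and H6-O9 at 0.97 Å at the product end.

Lengths alone do not finish the picture for me, so I add a second measure. GFN2-xTB gave the bond orders, of Wiberg's kind. How far has each bond changed at the transition state? The new pair has a bond order of 0.35 for O5-H9 in the transition state and a bond order of 0.50 for H6-O9. The old pair has a bond order of 0.37 for N6-H6 and a bond order of 0.48 for H9-O9. The carbonyl bond carries a bond order of 1.39 for C1-O5.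

Now I need the energy. I fix the terms here: barriers are counted from the two partners' complex, as gas-phase electronic energy. OrbMol v2 (a neural network potential) gave the energies and coordinates. The potential imitates ωB97M-V/def2-TZVPD. A small network taught on similar steps at the potential's target DFT level corrected each electronic energy. How high is the climb? The calculation gives a barrier of 14.3 kcal/mol. And how do the two sides of the step compare? For this step I get an energy of reaction of 2.3 kcal/mol from one end of the path to the other, with the products together as one complex. The start is one located arrangement of the partners, in one conformer, which need not be the lowest. The electronic energies include no zero-point energy, while a hydrogen moves in this step.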